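`CC(=O)[CH2:7][C@H:3](c1ccccc1)[O:9][C:5](C)=[O:8]`

The carbon C3 carries a phenyl ring, a hydrogen and the acetate oxygen O9, and its neighbour C7 is a methylene carbon bearing an acetyl group; the acetate's carbonyl carbon C5 carries a methyl group, O9 and the doubly bonded O8. Drawn in full, the reaction is `CC(=O)[CH2:7][C@H:3](c1ccccc1)[O:9][C:5](C)=[O:8]>>CC(=O)/[CH:7]=[CH:3]\c1ccccc1.C[C:5](=[O:9])[OH:8]`. The step drawn here, read from left to right, is an ester pyrolysis (syn elimination of an acid from a carboxylic or carbonic ester). On the left stands one molecule, `CC(=O)[CH2:7][C@@H:3]([O:9][C:5](C)=[O:8])c1ccccc1`, a ketone that also holds an acetate ester at the benzylic carbon C3, which is drawn as a stereocentre. On the right stand two molecules. One is `CC(=O)/[CH:7]=[CH:3]\c1ccccc1`, an unsaturated ketone in which the acetyl group and the phenyl ring lie on the same side of the double bond between C7 and C3. The other is `C[C:5](=[O:9])[OH:8]`, acetic acid, built from the methyl group, C5, O8, O9 and H7. New on the product side is the bond H7-O8; gone are H7-C7 and C3-O9. The hydrogen H7 passes from C7 to O8, and O9 leaves C3 with the acyl unit. C7-C3 rises to a double bond. O9-C5 rises to a double bond and C5-O8 drops to a single bond, which makes O9 the carbonyl oxygen of the acid and O8 its hydroxyl oxygen. At the transition state, H7, C7, C3, O9, C5 and O8 form a ring of six atoms, and the shape is s-cis: the non-reacting carbonyl group on C7 has its oxygen on the same side of its bond to C7 as the forming double bond C7-C3. The comparison is of electronic energies in the gas phase; both levels are run on one set of geometries, from B3LYP-D3(BJ)/def2-SVP; by reaction energy is meant the difference between the separate, relaxed molecules of the two sides. From B3LYP-D3(BJ)/def2-SVP to B3LYP-D3(BJ)/def2-TZVP this step's reaction energy goes from 17.2 kcal/mol to 12.4 kcal/mol; that is a shift of -4.8 kcal/mol. Among the 220 steps counted for this class, shifts run from -6.3 kcal/mol to -4.7 kcal/mol in eight cases of ten, with a median of -5.3 kcal/mol; this step is among those counted and lies inside that span. With a further step of this class in hand, take 5.3 kcal/mol off its reaction energy at B3LYP-D3(BJ)/def2-SVP to estimate the one at B3LYP-D3(BJ)/def2-TZVP, allowing 1.0 kcal/mol, that span's farthest reach from its median; what the margin covers is the shift's spread among the counted steps, not the error of either level. On this step: 17.2 kcal/mol less 5.3 kcal/mol gives 11.9 kcal/mol; the value computed at B3LYP-D3(BJ)/def2-TZVP is 12.4 kcal/mol; 0.5 kcal/mol apart, inside the margin.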